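The two reactants, `CC1=C[C@@H](F)O1` and `CC1=C[C@H](Br)O1`, are four-membered rings of three carbons and one oxygen. In the labelled fluoro reactant, `C[C:4]1=[CH:2][C@@H:9](F)[O:3]1`, a methyl group sits on the alkene carbon C4, and the halogen sits on C9, the saturated carbon between C2 and O3. The reaction is `C[C:4]1=[CH:2][C@@H:9](F)[O:3]1>>C[C:4](/[CH:2]=[CH:9]\F)=[O:3]`: O3-C9 breaks, O3-C4 rises to a double bond, C2-C9 rises to a double bond and C4-C2 drops to a single bond. The bromo member opens the same way to `C[C:4](=[O:3])/[CH:2]=[CH:9]\Br`. Fluorine or bromine is the one change between the members, and it stands directly on C9, an atom that loses a bond.

The forecaster reasoned that a lone pair on the halogen would mix into the breaking bond at the transition state. It expected compact fluorine to aid the cleavage markedly, and it thought diffuse bromine would overlap less effectively with that bond. It judged that the influence of fluorine on the opening would be large. The forecaster concluded that the fluoro member would have the lower barrier, and it put a figure on the gap.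

Energies are given in electronic energy at ωB97M-V/def2-TZVP//B3LYP-D3(BJ)/def2-SVP in the gas phase, unless something else is named, and a barrier is counted from the reactant at its lowest located minimum. The blind forecast that the fluoro member would have the lower barrier holds: the barrier in electronic energy above the reactant at its lowest located minimum at ωB97M-V/def2-TZVP//B3LYP-D3(BJ)/def2-SVP in the gas phase for the bromo member, 35.7 kcal/mol, is higher than that for the fluoro member, 34.0 kcal/mol. Concerning the size of the gap, the blind forecast of 4.0 kcal/mol for the gap by which the fluoro member would lie below the other, both barriers taken in electronic energy above the reactant at its lowest located minimum at ωB97M-V/def2-TZVP//B3LYP-D3(BJ)/def2-SVP in the gas phase, came out 2.3 kcal/mol too large. In the calculation, the barrier in electronic energy above the reactant at its lowest located minimum at ωB97M-V/def2-TZVP//B3LYP-D3(BJ)/def2-SVP in the gas phase of the bromo member lies 1.7 kcal/mol above that of the fluoro member.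

The group stands on C9. The next bond to ask about is O3-C9. O3-C9 at the transition state of the fluoro member, 2.05 Å, and that bond at the transition state of the bromo member, 2.05 Å, are about the same. For the progress of the bond changes, bond orders are Wiberg bond orders in the IAO basis, at B3LYP-D3(BJ)/def2-SVP. The transition state is central in both members.

The step ends at the open-chain ketones. The fluoro member has a reaction energy of -19.4 kcal/mol in electronic energy between the separate, relaxed molecules of the two sides at ωB97M-V/def2-TZVP//B3LYP-D3(BJ)/def2-SVP in the gas phase for the fluoro member. The bromo member has a reaction energy of -20.4 kcal/mol in electronic energy between the separate, relaxed molecules of the two sides at ωB97M-V/def2-TZVP//B3LYP-D3(BJ)/def2-SVP in the gas phase for the bromo member. Last, the barrier in electronic energy above the reactant at its lowest located minimum at B3LYP-D3(BJ)/def2-SVP in the gas phase for the fluoro member, 30.7 kcal/mol, and that for the bromo member, 31.2 kcal/mol, are about the same.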